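A: Start from the drawn reactant, `C[CH:5](C[C:7](C#N)=[O:3])[CH2:1][OH:9]`. C5 is a methine carbon that carries a methyl group, the hydroxymethyl arm made of C1, O9 and H9, and a methylene group that leads on to C7. C7 is a carbonyl carbon, double-bonded to O3 and bearing a cyano group.

B: And the products?

A: `C[CH:5]1C[C:7]1(C#N)[OH:3]` and `[O:9]=[CH2:1]`. In the same step C5-C7 forms and O3-H9 forms, while C5-C1 breaks and O9-H9 breaks. C5 and C7 are already joined through the methylene carbon, so the new bond closes a three-membered ring. C1-O9 rises to a double bond, which releases the arm as formaldehyde. C7-O3 drops to a single bond, so O3 ends as a hydroxyl oxygen beside the cyano group.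

B: Which atoms take part at the saddle point?

A: C5, C7, O3, H9, O9 and C1. At the saddle point the reacting atoms form a ring of six atoms.

B: Then the open questions. How high is the climb? How much does the number move when the level changes while the geometries stay as optimised?

A: The convention comes before any energy: barriers are counted from the minimum at the reactant end of the path; unless something else is named they are given in electronic energy, in the gas phase, at B3LYP-D3(BJ)/def2-SVP. For this fragmentation the calculation finds a barrier in electronic energy above the minimum at the reactant end of the path at B3LYP-D3(BJ)/def2-SVP in the gas phase that comes to 58.6 kcal/mol.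

B: And across the step, from one end to the other?

A: The two ends are separated by a reaction energy in electronic energy between the minima at the two ends of the path at B3LYP-D3(BJ)/def2-SVP in the gas phase that comes to 24.6 kcal/mol.

B: Take the closest relative in name next, the same recipe with the dispersion term left out.

A: The single points there yield a barrier in electronic energy above the minimum at the reactant end of the path at B3LYP/def2-SVP//B3LYP-D3(BJ)/def2-SVP in the gas phase that comes to 60.2 kcal/mol. As for the term itself, at B3LYP-D3(BJ)/def2-SVP, in electronic energy, the D3(BJ) dispersion term lowers the barrier, counted from the minimum at the reactant end of the path, by 1.6 kcal/mol.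

B: Does the reaction energy move as well?

A: That setting has a reaction energy in electronic energy between the minima at the two ends of the path at B3LYP/def2-SVP//B3LYP-D3(BJ)/def2-SVP in the gas phase that comes to 23.0 kcal/mol.

B: Now the two levels that change both parts of the name. What do they give?

A: One of them returns a barrier in electronic energy above the minimum at the reactant end of the path at M06-2X/def2-TZVP//B3LYP-D3(BJ)/def2-SVP in the gas phase that comes to 60.4 kcal/mol. In terms of the shift, set against B3LYP-D3(BJ)/def2-SVP, M06-2X/def2-TZVP//B3LYP-D3(BJ)/def2-SVP raises the barrier, counted from the minimum at the reactant end of the path, by 1.7 kcal/mol, both in electronic energy in the gas phase. Its value across the step is a reaction energy in electronic energy between the minima at the two ends of the path at M06-2X/def2-TZVP//B3LYP-D3(BJ)/def2-SVP in the gas phase that comes to 21.7 kcal/mol.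

B: And the remaining one?

A: There the step has a barrier in electronic energy above the minimum at the reactant end of the path at ωB97M-V/def2-TZVP//B3LYP-D3(BJ)/def2-SVP in the gas phase that comes to 63.4 kcal/mol, with a reaction energy in electronic energy between the minima at the two ends of the path at ωB97M-V/def2-TZVP//B3LYP-D3(BJ)/def2-SVP in the gas phase that comes to 23.5 kcal/mol.

B: What is its shift?

A: Set against B3LYP-D3(BJ)/def2-SVP, ωB97M-V/def2-TZVP//B3LYP-D3(BJ)/def2-SVP raises the barrier, counted from the minimum at the reactant end of the path, by 4.7 kcal/mol, both in electronic energy in the gas phase.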